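`C/[N:6]=[CH:1]/[CH-:5][N+:4]#[C:3]c1ccccc1Cl`

One bond has to be made, C3-N6, and none has to be broken, in the reaction `C/[N:6]=[CH:1]/[CH-:5][N+:4]#[C:3]c1ccccc1Cl>>C[n:6]1[cH:1][cH:5][n:4][c:3]1-c1ccccc1Cl`. As drawn, from left to right, this step is a ring closure of a C-imidoyl nitrile ylide to an imidazole. The reactant is an open chain of five heavy atoms, running N6, C1, C5, N4, C3. N6 carries a methyl group and is joined by a double bond to C1, which bears one hydrogen. C1 is singly bonded to C5, a carbon with one hydrogen and a formal negative charge. C5 is attached to N4, which has a formal positive charge and a triple bond to C3. The other end of the chain, C3, bears a phenyl ring with a chlorine atom ortho to the point of attachment. The new bond C3-N6 joins the two ends of the chain. C1-N6 drops to a single bond, and C5-C1 rises to a double bond. C3-N4, triple in the reactant, is a double bond in a Kekulé drawing of the product. The new five-membered ring is neutral: N6 now bears its methyl group as a ring nitrogen, and C3 bears the chlorophenyl ring between N4 and N6. Both barriers are electronic energies in the gas phase, counted from the reactant at its lowest located minimum, on geometries from B3LYP-D3(BJ)/def2-SVP. This step's barrier is 3.6 kcal/mol at B3LYP/def2-SVP and 2.3 kcal/mol at B3LYP-D3(BJ)/def2-SVP: it moves by -1.3 kcal/mol. The moves of 77 steps computed alike in its class have the median -1.0 kcal/mol; eight of ten moves range from -1.4 kcal/mol to -0.4 kcal/mol: this step lies inside that span. The class's median added to the barrier at B3LYP/def2-SVP estimates the barrier at B3LYP-D3(BJ)/def2-SVP for a next step computed alike, 0.6 kcal/mol being the allowance: it held in eight of ten or more of these steps. By themselves this step's two barriers differ by 1.3 kcal/mol; the sum comes to 2.6 kcal/mol with the median, 0.3 kcal/mol away: within the allowance. The 77 steps counted include this step.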